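In `CC(=O)OC[C:4](=[O:5])[N-:3][N+:6]#[C:8]c1ccccc1>>CC(=O)OC[c:4]1[o:5][c:8](-c2ccccc2)[n:6][n:3]1`, the groups beside the reacting atoms can be read directly from the left-hand structure: an acetoxymethyl group sits on the carbonyl carbon C4, and a phenyl group sits on C8. The step drawn here, read from left to right, is a ring closure of an N-acyl nitrile imine to a 1,3,4-oxadiazole. The reactant is an open chain running from O5 through C4, N3 and N6 to C8. C4 is double-bonded to O5 and single-bonded to N3. Beyond C4 lies a methylene carbon, and its oxygen carries the acetyl part of the ester group. N3 bears a negative formal charge and N6 a positive one. N6 is bonded to N3 on one side and triple-bonded to C8 on the other. C8 has just two neighbours, N6 and the phenyl ring. The one new sigma bond is C8-O5, which joins the carbonyl oxygen to the carbon at the other end of the chain and closes a five-membered ring. In that ring, O5 lies between the two carbons, and N3 and N6 stand next to each other. C4-O5 drops to a single bond. N3-C4 rises to a double bond. C8-N6, triple in the reactant, is drawn double in the product. The product carries no formal charges as drawn. The structures are the gas-phase ones throughout, and a solvent model is laid on them in single-point calculations; every barrier here is an electronic energy at B3LYP-D3(BJ)/def2-SVP; the zero of every barrier is the reactant at its lowest located minimum. The barrier of this step is 7.1 kcal/mol in the gas phase, 8.8 kcal/mol in a conductor-like polarizable continuum model of acetonitrile, and the shift is +1.7 kcal/mol. Among the steps counted for the class, 134 in all, the barrier shifts by a median of +1.5 kcal/mol, in eight of ten steps by +0.6 kcal/mol to +1.9 kcal/mol; this step is one of the counted; it lies within that span. Where a further step of this class comes in, the barrier in the gas phase plus 1.5 kcal/mol serves as the estimate of the one in the conductor-like model of acetonitrile, in most cases within 0.9 kcal/mol (so far does the span reach from its median); that margin is on the change of medium alone; with 0.9 kcal/mol of margin on 1.5 kcal/mol, eight cases of ten share the sign of the shift, while its size runs from +0.6 kcal/mol to +1.9 kcal/mol. This step's barrier by the rule is 7.1 kcal/mol plus 1.5 kcal/mol, which is 8.6 kcal/mol, and the calculation in the conductor-like model of acetonitrile has 8.8 kcal/mol; the two lie 0.2 kcal/mol apart, inside the margin; without the 1.5 kcal/mol of the rule the gap is 1.7 kcal/mol.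

How often such an estimate holds was counted on some computed cases of the class; for further cases it may hold less often.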